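`C=[C:5]1O[NH:9][CH2:6][NH:1]1`

An exocyclic methylene group sits on C5 in the step drawn as `C=[C:5]1O[NH:9][CH2:6][NH:1]1>>[NH:1]=[CH2:6].C=[C:5]1O[NH:9]1`. This step is classed by the bonds that change in it: a carbon-nitrogen bond forms, two carbon-nitrogen bonds break and a carbon-nitrogen single bond becomes a double bond; the other members are steps that start from one molecule, taken from a public data set and computed anew, that share this pattern. Membership goes by the changing bonds and by which of them share an atom, not by what else the molecule bears; the largest member has 10 non-hydrogen atoms.

The reactant `C=[C:5]1[NH:1][CH2:6][NH:9]O1` is a five-membered ring made up of C5, an oxygen, N9, C6 and N1. C5 bears no hydrogen: it holds the methylene group by a carbon-carbon double bond, and its two ring neighbours are the oxygen and N1. N9 stands between the oxygen and C6 and carries one hydrogen. C6 is a ring carbon with two hydrogens, placed between the two nitrogens N9 and N1. N1 carries one hydrogen and links C6 to C5. In this step C6-N9 breaks and N1-C5 breaks, which opens the ring at two places. N9-C5 forms, and C6-N1 rises to a double bond. At the saddle point the reacting atoms C5, N9, C6 and N1 make up a ring of four atoms. Two molecules come out. One is the imine `[CH2:6]=[NH:1]`, with one hydrogen on N1 and two on C6. The other is `C=[C:5]1[NH:9]O1`, whose new three-membered ring consists of C5, the oxygen and N9, with one hydrogen on N9 and the methylene group on C5.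

Gas phase, electronic energies, barriers from the minimum at the reactant end of the path; the geometries come from B3LYP-D3(BJ)/def2-SVP. This step's barrier is 95.7 kcal/mol at B3LYP-D3(BJ)/def2-SVP and 96.3 kcal/mol at ωB97M-V/def2-TZVP: it moves by +0.6 kcal/mol. The 162 steps of its class computed alike show +0.1 kcal/mol in the median for that change, eight of ten between -2.4 kcal/mol and +4.5 kcal/mol: this step lies inside that span. In the median the class hardly moves, by +0.1 kcal/mol: what matters is the allowance; what carries over to a next step computed alike is the barrier at B3LYP-D3(BJ)/def2-SVP plus the class's median, with an allowance of 4.4 kcal/mol, as an estimate of the barrier at ωB97M-V/def2-TZVP: eight of ten or more of the counted steps lay inside. If nothing is added, this step's barrier at B3LYP-D3(BJ)/def2-SVP is 0.6 kcal/mol off the one at ωB97M-V/def2-TZVP; the sum with the median, 95.8 kcal/mol, is 0.5 kcal/mol off, within the allowance. This step is itself among the 162 steps counted.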